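Bonds to make and take down, read off `[H]/[N:3]=[C:6](N)\[C:7](O)=[C:8](\C)O>>C[C@:8]1(O)[C@@:6]2(N)[NH:3][C@:7]21O`: C8-C6 forms, C7-N3 forms, C7-C8 drops to a single bond, C6-N3 drops to a single bond.

In this step a carbon-carbon bond forms, a carbon-nitrogen bond forms, a carbon-carbon double bond becomes a single bond and a carbon-nitrogen double bond becomes a single bond; the steps of its class, steps that start from one molecule, taken from a public data set and computed anew, all share this pattern of bonds between the same elements. Of a structure only the changing bonds, and which of them have an atom in common, decide on membership; 9 non-hydrogen atoms is the largest member's size.

Note to self on the reactant: it is one open-chain molecule whose backbone runs N3, C6, C7, C8, with a double bond at each end of that run and a single bond in the middle. N3 is an imine nitrogen carrying one hydrogen. C6 carries an amino group, and with N3 beside it that end of the chain is an amidine. C7 carries a hydroxyl group. C8 carries a second hydroxyl group and a methyl group. The product is a bicycle: two three-membered rings sharing the bond between C6 and C7, one of them all carbon (C6, C7, C8), the other an aziridine (C6, C7, N3). N3 is now a ring nitrogen with its one hydrogen. C6 bears the amino group and C7 the hydroxyl group, each bonded to all three other ring atoms. C8 keeps its hydroxyl and methyl groups on a ring carbon.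

Measured from the minimum at the reactant end of the path, the two barriers share one level, B3LYP-D3(BJ)/def2-SVP in the gas phase, which also gave geometries and harmonic frequencies; in this class one molecule passes through the saddle point. No vibration is ever at rest; what all of them keep at absolute zero is the zero-point energy, and its change enters the barrier. The electronic barrier of this step, 89.8 kcal/mol, becomes 87.5 kcal/mol with zero-point energy: the correction amounts to -2.3 kcal/mol. 77 of this class's steps give a median correction of -1.9 kcal/mol; their middle four fifths span -2.8 kcal/mol to -0.5 kcal/mol; the step told here lies inside that range. Taking 1.9 kcal/mol off the electronic barrier of each of these steps gave the one with zero-point energy to within 1.4 kcal/mol in at least four cases in five: the margin to keep. Here: 89.8 kcal/mol less 1.9 kcal/mol leaves 87.9 kcal/mol, against 87.5 kcal/mol computed: 0.4 kcal/mol apart, inside the margin.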